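Both reactions bring the same three-atom partner `[CH:7]#[N+:4][NH-:3]` to an alkene with a methylene end. In the methyl member the alkene is `C[C:8](C)=[CH2:6]`, in the cyano member it is `C[C:8](C#N)=[CH2:6]`. The whole change from `[CH:7]#[N+:4][NH-:3].C[C:8](C)=[CH2:6]>>C[C:8]1(C)[CH:7]=[N:4][NH:3][CH2:6]1` to `[CH:7]#[N+:4][NH-:3].C[C:8](C#N)=[CH2:6]>>C[C@:8]1(C#N)[CH:7]=[N:4][NH:3][CH2:6]1` is one group on C8, an atom that itself receives a new bond. C7-C8 forms and N3-C6 forms, and the product holds a ring of five atoms in which C8 carries both of its substituents while C6 remains a methylene carbon next to N3. One methyl group stays on C8 in both members.

From the structures, the forecaster reasoned that the three-atom partner reacts mainly through its filled frontier orbital with the empty orbital of the alkene. A cyano group was expected to bring that empty orbital down, whereas a second methyl group would push it up. The forecaster pictured some radical and anionic character gathering on C8 at the transition state, and it reasoned that the cyano group could spread this character by conjugation. The slimmer cyano group should also leave C7 an easier approach to C8. The forecaster concluded that every factor would point to the cyano member as the one with the clearly lower barrier.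

A convention comes before any energy: unless something else is named, an energy here is an electronic energy at ωB97M-V/def2-TZVP on geometries from B3LYP-D3(BJ)/def2-SVP in the gas phase, and a barrier is counted from the separated molecules. On the order of the two members, the blind forecast that the cyano member would have the lower barrier holds: the barrier in electronic energy above the separated molecules at ωB97M-V/def2-TZVP//B3LYP-D3(BJ)/def2-SVP in the gas phase for the cyano member, 7.5 kcal/mol, is lower than that for the methyl member, 11.8 kcal/mol. From one member to the other, the barrier in electronic energy above the separated molecules at ωB97M-V/def2-TZVP//B3LYP-D3(BJ)/def2-SVP in the gas phase of the cyano member lies 4.3 kcal/mol below that of the methyl member. As to the size of that gap, the blind forecast of 4.0 kcal/mol for the gap by which the cyano member would lie below the other, both barriers taken in electronic energy above the separated molecules at ωB97M-V/def2-TZVP//B3LYP-D3(BJ)/def2-SVP in the gas phase, came out 0.3 kcal/mol too small, which counts as a hit.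

Next come the two transition states, each a ring of five reacting atoms. The changed group stands on C8. The bond to ask about at this point is C7-C8, and the optimised structures say that C7-C8 at the transition state of the cyano member, 2.37 Å, is longer than that bond at the transition state of the methyl member, 2.29 Å. At the other end of the alkene, N3-C6 at the transition state of the cyano member, 2.26 Å, is shorter than that bond at the transition state of the methyl member, 2.41 Å. A note on terms: by bond order is meant the Wiberg bond order in the IAO basis, at B3LYP-D3(BJ)/def2-SVP. By that yardstick the two members are about the same in the mean share of their change in bond order that the two forming bonds have made and the synchronicity, all at the transition state, and the transition state is early in both members. For the end of the step, the calculation finds that the reaction energy in electronic energy between the separate, relaxed molecules of the two sides at ωB97M-V/def2-TZVP//B3LYP-D3(BJ)/def2-SVP in the gas phase for the cyano member, -64.3 kcal/mol, is higher than that for the methyl member, -65.6 kcal/mol. At the level of the geometries themselves, the barrier in electronic energy above the separated molecules at B3LYP-D3(BJ)/def2-SVP in the gas phase for the cyano member, 4.6 kcal/mol, is lower than that for the methyl member, 8.5 kcal/mol. Which length at the transition state goes with the barrier in these two members?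

In this pair the lower barrier in electronic energy above the separated molecules at ωB97M-V/def2-TZVP//B3LYP-D3(BJ)/def2-SVP in the gas phase goes with the longer C7-C8 distance at the transition state.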